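`C[c:4]1[cH:6][cH:9]c(=O)o[cH:5]1.c1coc([C:3]#[CH:2])n1>>C[C:4]1=[CH:6][C@H:9]2C(=O)O[C@@H:5]1[C:3](c1ncco1)=[CH:2]2`

`O=c1o[cH:5][c:4](C(F)(F)F)[cH:6][cH:9]1.c1coc([C:3]#[CH:2])n1>>O=C1O[C@@H:5]2[C:4](C(F)(F)F)=[CH:6][C@H:9]1[CH:2]=[C:3]2c1ncco1`

The two reactions shown share their class: either one, taken from left to right as drawn, is a Diels-Alder reaction of a 2-pyrone with an alkyne.

In both the methyl member and the trifluoromethyl member, the alkyne on the left-hand side is the same molecule, `[CH:2]#[C:3]c1ncco1`: C2 carries hydrogen, and C3 carries an oxazole ring through the ring carbon between oxygen and nitrogen. The partner on the left-hand side of each reaction is a pyrone, with ring atoms C5, C4, C6 and C9 and a lactone unit that links C9 to C5. In the methyl member this partner is `C[c:4]1[cH:6][cH:9]c(=O)o[cH:5]1`, and in the trifluoromethyl member it is `O=c1[cH:9][cH:6][c:4](C(F)(F)F)[cH:5]o1`. The right-hand side of each reaction holds one molecule, a bridged bicyclic lactone: `C[C:4]1=[CH:6][C@@H:9]2[CH:2]=[C:3](c3ncco3)[C@H:5]1OC2=O` for the methyl member and `O=C1O[C@H:5]2[C:3](c3ncco3)=[CH:2][C@@H:9]1[CH:6]=[C:4]2C(F)(F)F` for the trifluoromethyl member. Its carbocycle has six ring atoms, and the lactone unit spans that ring as a bridge. Two bonds form, C9-C2 and C5-C3, and these join the alkyne carbons to the pyrone; no bond breaks. C2-C3 drops to a double bond, C4-C5 and C9-C6 each drop to a single bond, and C6-C4 rises to a double bond. The one group that is changed, a methyl group in the methyl member and a trifluoromethyl group in the trifluoromethyl member, stands on C4 on both sides. C4 forms neither new bond, yet it is an atom whose bonds change, and it is directly bonded to C5, one end of the new bond C5-C3.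

Structures are not part of the comparison: reactants and products are those optimised at B3LYP-D3(BJ)/def2-SVP for both levels; gas phase and electronic energy are common to the four reaction energies; either member's reaction energy is a difference between the separate, relaxed molecules of the two sides: right-hand side less left-hand side; lower means more negative or less positive, and a lower member is named only where the two differ by more than 1.0 kcal/mol. For the reaction energy at B3LYP-D3(BJ)/def2-SVP the calculation returns -45.3 kcal/mol for the methyl member and -44.7 kcal/mol for the trifluoromethyl member; the two differ by 0.6 kcal/mol: too close to call. The methyl member's reaction energy at ωB97M-V/def2-TZVP amounts to -47.4 kcal/mol, the trifluoromethyl member's to -46.2 kcal/mol; the difference comes to 1.2 kcal/mol, and the lower value belongs to the methyl member. The trifluoromethyl member's reaction energy less the methyl member's equals the energy of an exchange on paper, in which the trifluoromethyl member's reaction runs forwards and the methyl member's backwards. From B3LYP-D3(BJ)/def2-SVP to ωB97M-V/def2-TZVP, -2.1 kcal/mol is the shift of the methyl member's reaction energy and -1.5 kcal/mol that of the trifluoromethyl member's; with its sign, the difference is +0.6 kcal/mol before and +1.2 kcal/mol after the change, 0.6 kcal/mol apart. Within the class (533 counted pairs from 315 reactions), the median sizes are 1.9 kcal/mol for the shift of a reaction energy and 0.4 kcal/mol for the change of a difference; in eight pairs out of ten the change stays at 0.9 kcal/mol or less; 414 pairs can be ranked at B3LYP-D3(BJ)/def2-SVP, and at ωB97M-V/def2-TZVP the ranking is unchanged in 391, reversed in none and lost, as too close, in 23; this pair is one of the pairs counted for the class. For a pair of the class that was not counted, carry the difference at B3LYP-D3(BJ)/def2-SVP over unchanged; eight times out of ten the difference at ωB97M-V/def2-TZVP lies within 0.9 kcal/mol of that; the lower member stays the lower in 391 of 414 pairs that can be ranked; a difference changes by 0.4 kcal/mol in the median, a reaction energy on its own shifts by 1.9 kcal/mol: at least twice as much; the accuracy of either level is not what these counts test. Held against that rule, this pair's difference changes by 0.6 kcal/mol, within the rule's 0.9 kcal/mol; and a ranking is possible at ωB97M-V/def2-TZVP (the methyl member lower) but not at B3LYP-D3(BJ)/def2-SVP.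

How often such an estimate holds was counted on some computed cases of the class; for further cases it may hold less often.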